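What happens when this four-membered ring ketone with a phenoxy group opens, and does it matter which way the phenoxy group ends up on the new alkene?

Let us begin with what the two paths have in common. The molecule is a four-membered ring that carries a ketone and a phenoxy group. Here it is with labels on the reacting atoms: `O=[C:6]1[CH:9]=[CH:7][C@@H:3]1Oc1ccccc1`. Walk around the ring: C6 is the carbonyl carbon, C9 and C7 are the two alkene carbons, and C3 carries the phenoxy oxygen and one hydrogen.

Now read the changes off the drawing. C6-C3 breaks. C6-C9 rises to a double bond, C7-C3 rises to a double bond, and C9-C7 drops to a single bond. What comes out is an open chain with a ketene at C6 and C9 and an alkene at C7 and C3, and that alkene bears the phenoxy group.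

The list of bond changes is one list for both paths. They part at the new C7-C3 double bond, where the phenoxy group on C3 can end up on either side, and each path takes its name from the alkene it gives. The E-alkene path is `O=[C:6]1[CH:9]=[CH:7][C@@H:3]1Oc1ccccc1>>O=[C:6]=[CH:9]/[CH:7]=[CH:3]/Oc1ccccc1`, and the Z-alkene path is `O=[C:6]1[CH:9]=[CH:7][C@H:3]1Oc1ccccc1>>O=[C:6]=[CH:9]/[CH:7]=[CH:3]\Oc1ccccc1`. The two drawings of the reactant are mirror images, but either enantiomer can take either path.

That leaves three things open. How far has C6-C3 come at each transition state? How high is each barrier? And what does each product come to, set against the reactant?

Take the breaking bond and give it a measure: the bond orders are of Wiberg's kind, in the IAO basis, at B3LYP-D3(BJ)/def2-SVP. Follow the E-alkene path up to its saddle point, and C6-C3 has covered 56% of the way to its product bond order at the E-alkene transition state. On the other branch, C6-C3 has covered 58% of the way to its product bond order at the Z-alkene transition state. Where do these saddle points stand between reactant and product? The transition state is central in both paths.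

Next comes the height of each saddle point, and for that we need to fix our terms: unless something else is named, an energy here is an electronic energy at ωB97M-V/def2-TZVP on geometries from B3LYP-D3(BJ)/def2-SVP in the gas phase, and a barrier is counted from the reactant at its lowest located minimum. With that in place, going from the Z-alkene path to the E-alkene path lowers the barrier in electronic energy above the reactant at its lowest located minimum at ωB97M-V/def2-TZVP//B3LYP-D3(BJ)/def2-SVP in the gas phase by 10.4 kcal/mol, from 35.9 kcal/mol to 25.5 kcal/mol. As the verdict on the fork, the E-alkene path is favoured over the Z-alkene path, of the paths computed.

What sets the two transition states apart? Start with the breaking bond. Set side by side, the share of its change in bond order that C6-C3 has made at the Z-alkene transition state, 58%, and that at the E-alkene transition state, 56%, are about the same.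

Now the products, each with its own alkene. The E-alkene chain comes with a reaction energy on the E-alkene path of -3.7 kcal/mol in electronic energy between the separate, relaxed molecules of the two sides at ωB97M-V/def2-TZVP//B3LYP-D3(BJ)/def2-SVP in the gas phase. The Z-alkene chain comes with a reaction energy on the Z-alkene path of -6.3 kcal/mol in electronic energy between the separate, relaxed molecules of the two sides at ωB97M-V/def2-TZVP//B3LYP-D3(BJ)/def2-SVP in the gas phase.

Finally, look at the two barriers once more, this time with the method that produced the geometries: the barrier in electronic energy above the reactant at its lowest located minimum at B3LYP-D3(BJ)/def2-SVP in the gas phase on the Z-alkene path, 32.2 kcal/mol, is higher than that on the E-alkene path, 21.8 kcal/mol.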